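`C[C:1]([C-:4](C#N)[N+:3](c1cccc(C(F)(F)F)c1)=[CH2:2])=[O:6]`

When the group on N3 is exchanged across five members, how far does the barrier to closing the C2-O6 bond move, and which other quantity moves with it?

All five members run one reaction, and the 3-(trifluoromethyl)phenyl member can stand for them: `C[C:1]([C-:4](C#N)[N+:3](c1cccc(C(F)(F)F)c1)=[CH2:2])=[O:6]>>C[C:1]1=[C:4](C#N)[N:3](c2cccc(C(F)(F)F)c2)[CH2:2][O:6]1`. The reactant `[CH2:2]=[N+:3](c1cccc(C(F)(F)F)c1)[C-:4](C#N)[C:1](C)=[O:6]` is drawn with a positive charge on N3 and a negative charge on C4. N3 carries a double bond to the methylene carbon C2. C4 carries the cyano group and is bonded to C1, the carbon of the acetyl group whose oxygen is O6. The open ends of this chain are C2 and O6, with N3, C4 and C1 between them. One bond is new in the drawing: C2-O6 forms. In the same step N3-C2 drops to a single bond, C1-O6 drops to a single bond, and C4-C1 rises to a double bond. The product `CC1=C(C#N)N(c2cccc(C(F)(F)F)c2)CO1` holds a five-membered ring with one oxygen, one nitrogen and three carbons, and the cyano group stays on the double bond of that ring.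

What differs from member to member? Only the aryl group on N3. The atoms C2, N3, C4, C1 and O6 are the same throughout, and each member's substituent stands on the aryl ring, with ring carbons between it and N3. In `[CH2:2]=[N+:3](c1cccc(OC)c1)[C-:4](C#N)[C:1](C)=[O:6]` the methoxy group is meta to the ring carbon bonded to N3. The 3-(trifluoromethyl)phenyl member and the 3-nitrophenyl member have their groups at that same place. In `[CH2:2]=[N+:3](c1ccc(C(C)=O)cc1)[C-:4](C#N)[C:1](C)=[O:6]` a second acetyl group is para to the ring carbon bonded to N3, and the 4-nitrophenyl member has its nitro group at that place. The drawings therefore give two groups, three members with a meta substituent and two with a para substituent, and the nitro group appears in one member of each.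

How high is the climb to the saddle point, and how do the five barriers line up? Unless something else is named, barriers are counted from the reactant at its lowest located minimum and given in electronic energy, in the gas phase, at ωB97M-V/def2-TZVP//B3LYP-D3(BJ)/def2-SVP. In rising order of the barrier in electronic energy above the reactant at its lowest located minimum at ωB97M-V/def2-TZVP//B3LYP-D3(BJ)/def2-SVP in the gas phase: the 3-nitrophenyl member, 4.1 kcal/mol, and the 4-nitrophenyl member, 4.2 kcal/mol, and the 3-(trifluoromethyl)phenyl member, 4.4 kcal/mol, and the 3-methoxyphenyl member, 4.6 kcal/mol, and the 4-acetylphenyl member, 4.6 kcal/mol, about the same. The series as a whole has a range of 0.5 kcal/mol between the lowest and the highest value of the barrier in electronic energy above the reactant at its lowest located minimum at ωB97M-V/def2-TZVP//B3LYP-D3(BJ)/def2-SVP in the gas phase in the series.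

Does the reaction energy change from member to member along with the barrier? For the closure of the ring, in rising order of the reaction energy in electronic energy between the reactant and the product, each at its lowest located minimum at ωB97M-V/def2-TZVP//B3LYP-D3(BJ)/def2-SVP in the gas phase: the 4-nitrophenyl member, -15.0 kcal/mol; the 3-nitrophenyl member, -13.8 kcal/mol, and the 3-(trifluoromethyl)phenyl member, -13.6 kcal/mol, and the 4-acetylphenyl member, -13.2 kcal/mol, about the same; the 3-methoxyphenyl member, -12.1 kcal/mol.

Next comes the saddle point itself. Bond orders are Wiberg bond orders in the IAO basis and charges are IAO charges, at B3LYP-D3(BJ)/def2-SVP. How far along the path does it stand? The transition state is early in all five members.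

How much of the new bond exists at that point? Where the substituent is meta, C2-O6 has made 32% of its change in bond order at the transition state of the 3-methoxyphenyl member, C2-O6 has made 29% of its change in bond order at the transition state of the 3-(trifluoromethyl)phenyl member and C2-O6 has made 27% of its change in bond order at the transition state of the 3-nitrophenyl member. Where it is para, C2-O6 has made 28% of its change in bond order at the transition state of the 4-acetylphenyl member and C2-O6 has made 26% of its change in bond order at the transition state of the 4-nitrophenyl member.

One geometric quantity remains: the distance between the two atoms that close the ring. With a meta substituent the optimised structures show C2-O6 at 2.05 Å at the transition state of the 3-methoxyphenyl member, C2-O6 at 2.09 Å at the transition state of the 3-(trifluoromethyl)phenyl member and C2-O6 at 2.11 Å at the transition state of the 3-nitrophenyl member. With a para substituent they show C2-O6 at 2.10 Å at the transition state of the 4-acetylphenyl member and C2-O6 at 2.14 Å at the transition state of the 4-nitrophenyl member.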